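What else changes along with the barrier when only the group on the aldehyde is varied?

Let us start with the ring of atoms in which the bonds change, and read it from the drawn reaction of the oxazol-2-yl member: `C[c:9]1o[c:5](C)[cH:7][cH:2]1.c1coc(C[CH:3]=[O:6])n1>>C[C@:9]12O[C@:5](C)([CH:7]=[CH:2]1)[O:6][C@H:3]2Cc1ncco1`. The furan, `C[c:9]1o[c:5](C)[cH:7][cH:2]1`, carries a methyl group on C9 and another on C5, and those two carbons flank its ring oxygen. The aldehyde, `c1coc(C[CH:3]=[O:6])n1`, brings its carbonyl group, C3 and O6. Six atoms make up the reacting ring at the transition state: C9, C2, C7 and C5 from the furan, and C3 and O6 from the aldehyde. Two bonds form in this one step, C9-C3 and C5-O6. Now read the drawn product, `C[C@:5]12[CH:7]=[CH:2][C@:9](C)(O1)[C@H:3](Cc1ncco1)[O:6]2`. In it C9-C2 drops to a single bond, C7-C5 drops to a single bond, C2-C7 rises to a double bond, and C3-O6 drops to a single bond. The furan oxygen stays bonded to both C9 and C5 and now forms a bridge between them. Every member has this same furan, these same two forming bonds and a reacting ring of six atoms.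

So what differs? Look at the aldehydes as drawn. In each one C3 is bonded to a methylene carbon, and the varied group stands on that methylene. The group is therefore outside the reacting ring, and its attaching atom is two bonds from C3.

The members fall into three groups by that attaching atom. Three carry a five-membered ring there: the oxazol-2-yl member, `O=CCc1ncco1`, the 3-furyl member, `O=CCc1ccoc1`, and the 2-furyl member, `O=CCc1ccco1`. In the oxazol-2-yl member the methylene is bonded to the ring carbon between the ring oxygen and the ring nitrogen. In the 2-furyl member it is bonded to a ring carbon next to the ring oxygen, and in the 3-furyl member to the ring carbon beyond that one. Two members have an open-chain carbon on the methylene: the difluoromethyl member, `O=CCC(F)F`, where that carbon bears two fluorine atoms, and the methoxymethyl member, `COCCC=O`, where it bears a methoxy group. The last two have a heteroatom directly on the methylene: fluorine in the fluoro member, `O=CCF`, and oxygen in the methoxycarbonyloxy member, `COC(=O)OCC=O`.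

Two questions are open now. How high is the barrier for each member, and which other quantity moves with it?

For the energies, here the level is ωB97M-V/def2-TZVP//B3LYP-D3(BJ)/def2-SVP in the gas phase, energies are told in electronic energy and a barrier is measured from the separated molecules, save where something else is named. Each member's transition state is the exo one; the endo paths are not compared here. Set two members side by side to begin with: the barrier in electronic energy above the separated molecules at ωB97M-V/def2-TZVP//B3LYP-D3(BJ)/def2-SVP in the gas phase for the difluoromethyl member, 19.5 kcal/mol, is lower than that for the oxazol-2-yl member, 20.7 kcal/mol. Turn then to the methoxymethyl member: the highest barrier in electronic energy above the separated molecules at ωB97M-V/def2-TZVP//B3LYP-D3(BJ)/def2-SVP in the gas phase in the series is 23.8 kcal/mol, for the methoxymethyl member. The next pair brings in one of the furyl rings and the group with oxygen on the methylene: the barrier in electronic energy above the separated molecules at ωB97M-V/def2-TZVP//B3LYP-D3(BJ)/def2-SVP in the gas phase for the methoxycarbonyloxy member, 20.1 kcal/mol, is lower than that for the 3-furyl member, 22.2 kcal/mol. The remaining pair is this: the barrier in electronic energy above the separated molecules at ωB97M-V/def2-TZVP//B3LYP-D3(BJ)/def2-SVP in the gas phase for the fluoro member, 18.7 kcal/mol, is lower than that for the 2-furyl member, 21.3 kcal/mol. Across all seven, the calculation gives a range of 5.1 kcal/mol between the lowest and the highest value of the barrier in electronic energy above the separated molecules at ωB97M-V/def2-TZVP//B3LYP-D3(BJ)/def2-SVP in the gas phase in the series.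

Now we can take other quantities one at a time. Begin with a distance, the forming bond C9-C3 in each optimised transition state: in rising order of the length of C9-C3 at the transition state: the 3-furyl member, 1.86 Å; the 2-furyl member, 1.90 Å, and the difluoromethyl member, 1.90 Å, and the fluoro member, 1.90 Å, and the methoxymethyl member, 1.90 Å, and the methoxycarbonyloxy member, 1.91 Å, and the oxazol-2-yl member, 1.91 Å, about the same. With both new bonds in view, the structure of one member shows C9-C3 at 1.86 Å and C5-O6 at 2.05 Å at the transition state of the 3-furyl member. Set beside that stands C9-C3 at 1.90 Å and C5-O6 at 2.02 Å at the transition state of the methoxymethyl member.

A word on the yardstick for what comes next: by bond order is meant the Wiberg bond order in the IAO basis, at B3LYP-D3(BJ)/def2-SVP. Where on the path does the transition state stand? The transition state is central in all seven members. How far have the forming bonds come on average? On average the two forming bonds stand at 52% of their change in bond order at the transition state of the 3-furyl member, and on average the two forming bonds stand at 49% of their change in bond order at the transition state of the difluoromethyl member.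

How evenly do the two bonds change? The calculation finds a synchronicity of 0.73 at the transition state of the 3-furyl member, and beside it a synchronicity of 0.76 at the transition state of the methoxymethyl member. Which of the two new bonds has come further? At the transition state of the oxazol-2-yl member, C9-C3 is further along than C5-O6, and at the transition state of the fluoro member, C5-O6 is less advanced than C9-C3.

One quantity remains, and it compares the two ends of the step, the separate molecules and the drawn product. Go back to the three groups of aldehydes. The members with a ring on the methylene have a reaction energy of -3.9 kcal/mol in electronic energy between the separate, relaxed molecules of the two sides at ωB97M-V/def2-TZVP//B3LYP-D3(BJ)/def2-SVP in the gas phase for the oxazol-2-yl member, a reaction energy of -1.3 kcal/mol in electronic energy between the separate, relaxed molecules of the two sides at ωB97M-V/def2-TZVP//B3LYP-D3(BJ)/def2-SVP in the gas phase for the 3-furyl member and a reaction energy of -3.2 kcal/mol in electronic energy between the separate, relaxed molecules of the two sides at ωB97M-V/def2-TZVP//B3LYP-D3(BJ)/def2-SVP in the gas phase for the 2-furyl member. The pair with an open-chain carbon there has a reaction energy of -4.4 kcal/mol in electronic energy between the separate, relaxed molecules of the two sides at ωB97M-V/def2-TZVP//B3LYP-D3(BJ)/def2-SVP in the gas phase for the difluoromethyl member and a reaction energy of -2.0 kcal/mol in electronic energy between the separate, relaxed molecules of the two sides at ωB97M-V/def2-TZVP//B3LYP-D3(BJ)/def2-SVP in the gas phase for the methoxymethyl member. The pair with a heteroatom directly on the methylene has a reaction energy of -4.9 kcal/mol in electronic energy between the separate, relaxed molecules of the two sides at ωB97M-V/def2-TZVP//B3LYP-D3(BJ)/def2-SVP in the gas phase for the fluoro member and a reaction energy of -3.8 kcal/mol in electronic energy between the separate, relaxed molecules of the two sides at ωB97M-V/def2-TZVP//B3LYP-D3(BJ)/def2-SVP in the gas phase for the methoxycarbonyloxy member.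

Does the reaction energy go along with the barrier here?

Among the seven members, in every pair that differs in both, the lower barrier in electronic energy above the separated molecules at ωB97M-V/def2-TZVP//B3LYP-D3(BJ)/def2-SVP in the gas phase goes with the lower reaction energy between the separate, relaxed molecules of the two sides; in four further pairs the barrier differs though the reaction energy does not.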